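In `CCC(=O)/[C:2]([CH:3]=[CH2:6])=[CH:5]/[C:9](C)=[C:7]=O>>CCC(=O)[C:2]1=[CH:3][CH2:6][C:7](=O)[C:9](C)=[CH:5]1`, the atom C7 on the left is the central carbon of a ketene, double-bonded to its oxygen and to C9, and C9 carries a methyl group. The other reacting atom, C6, is the methylene end of a vinyl group whose inner carbon, C3, stands on C2. C2 also bears a carbonyl group with an ethyl group on it, and it is double-bonded to C5. C5 holds one hydrogen and is joined to C9. The six carbons C7, C9, C5, C2, C3 and C6 form an open chain with three double bonds: C7-C9, C5-C2 and C3-C6. The methyl group sits next to the ketene carbon, and the ethyl carbonyl group sits at the middle of the chain.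

As drawn, from left to right, this step is a six-electron ring closure of a dienylketene to a cyclohexa-2,4-dienone.

The product, `CCC(=O)[C:2]1=[CH:3][CH2:6][C:7](=O)[C:9](C)=[CH:5]1`, holds a six-membered ring. The one new bond, C7-C6, closes it. In the drawn structures, C7-C9, C5-C2 and C3-C6 each drop to a single bond, while C9-C5 and C2-C3 each rise to a double bond. The carbon-oxygen bond of C7 is drawn double on both sides.

By bond order is meant the Wiberg bond order in the IAO basis, by charge the IAO charge, at B3LYP-D3(BJ)/def2-SVP. How long is the new bond at the saddle point, and how far has it come? What do the five bonds of the chain look like there? What charges do the two ends of the new bond carry? How high is the barrier, and where does the step end?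

The calculation places C7-C6 at 2.26 Å at the transition state, and then C7-C6 at 1.53 Å at the product end of the path. The saddle structure has a C7-C6 bond order of 0.25 at the transition state, and C7-C6 has covered 24% of the way to its product bond order. The saddle point is early. The three bonds of the chain drawn double on the left show a C3-C6 bond order of 1.65 at the transition state, a C7-C9 bond order of 1.41 and a C5-C2 bond order of 1.47. The two drawn single there show a C9-C5 bond order of 1.31 and a C2-C3 bond order of 1.20. Along the path the bonds change in one stage.

For the two ends of the new bond, the path starts with C7 with a charge of 0.45 e at the reactant end of the path and C6 with a charge of -0.28 e. The saddle structure has C7 with a charge of 0.41 e at the transition state and C6 with a charge of -0.32 e.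

That leaves the energies. What follows is free energy (harmonic, 1 M) at ωB97M-V/def2-TZVP on geometries from B3LYP-D3(BJ)/def2-SVP in the gas phase wherever nothing else is named, with each barrier counted from the minimum at the reactant end of the path. The step faces a barrier above the minimum at the reactant end of the path, in free energy (harmonic, 1 M) at ωB97M-V/def2-TZVP//B3LYP-D3(BJ)/def2-SVP in the gas phase that comes to 9.6 kcal/mol. It ends, in the calculation, with a reaction energy between the minima at the two ends of the path, in free energy (harmonic, 1 M) at ωB97M-V/def2-TZVP//B3LYP-D3(BJ)/def2-SVP in the gas phase that comes to -30.2 kcal/mol.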